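Let us put the ring on the board and read what is drawn. The reactant is `Cn1c[cH:9][n:4]n1`, a five-membered ring with three nitrogens in a row and two carbons. One end nitrogen of that row carries a methyl group. The other end nitrogen is N4, which bears no substituent. Its ring neighbour is the carbon C9, which holds the hydrogen H9. The second ring carbon sits between C9 and the methylated nitrogen. With labels the step is `Cn1c[cH:9][n:4]n1>>CN1C=[C+:9][NH:4][N-]1`. Two bonds change: C9-H9 breaks and N4-H9 forms. C9 and N4 are bonded to each other, so the hydrogen crosses one edge of the ring, and H9, C9 and N4 make a ring of three atoms at the transition state. In the product `CN1C=[C+:9][NH:4][N-]1` the carbon C9 is drawn with a positive formal charge, N4 carries the hydrogen, and the middle nitrogen is drawn with the negative charge.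

What would we expect from the drawing alone? A forecaster who saw only the structures reasoned that the uncharged ring should lie below a charge-separated product. It thought that the methyl group would do little for the new positive carbon. The forecaster pictured the hydrogen bridging C9 and N4 in a tight arrangement, and it reasoned that poor overlap at the midpoint should make the crossing costly. It therefore expected a very high barrier. The forecaster argued that the saddle point should look like the product, so it expected a late transition state. It also expected C9-H9 to weaken before N4-H9 would pick up bonding character. Finally, it expected a smooth path with no intermediate.

Now we walk along the path, and we need our conventions. For the energies, the level is B3LYP-D3(BJ)/def2-SVP in the gas phase and the energies are given in electronic energy, unless something else is named; a barrier is counted from the minimum at the reactant end of the path. For the bonding, charges are IAO charges and bond orders are Wiberg bond orders in the IAO basis.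

We stop where the hydrogen stands between its two partners and look at both distances to H9: 51% into the stretch of the path in which the bonds change, the electronic energy at B3LYP-D3(BJ)/def2-SVP in the gas phase stands at 85.8 kcal/mol above the minimum at the reactant end of the path; N4-H9 is 1.22 Å long (bond order 0.43), C9-H9 is 1.35 Å long (0.44). How do the two bonds share the change? On the sequence: the blind forecast that C9-H9 would change before N4-H9 along the path stays open: the calculation does not settle it.

Where is the top? The calculation gives an 86.1 kcal/mol barrier in electronic energy above the minimum at the reactant end of the path at B3LYP-D3(BJ)/def2-SVP in the gas phase. Beside it, on the same geometry, stands an 85.5 kcal/mol barrier in electronic energy above the minimum at the reactant end of the path at ωB97M-V/def2-TZVP//B3LYP-D3(BJ)/def2-SVP in the gas phase. On the height: the blind forecast of 68.0 kcal/mol for the barrier in electronic energy above the minimum at the reactant end of the path at B3LYP-D3(BJ)/def2-SVP in the gas phase came out 18.1 kcal/mol too low. On the place of the saddle point: the blind forecast that the transition state would be late does not hold: judged by how far the bond changes have come, the transition state is central.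

Next we go to the product end and look at what holds H9 there: 99% into the stretch of the path in which the bonds change, the electronic energy at B3LYP-D3(BJ)/def2-SVP in the gas phase stands at 67.1 kcal/mol above the minimum at the reactant end of the path; N4-H9 is 1.04 Å long (bond order 0.83), C9-H9 is 1.75 Å long (0.04). As for the form of the whole path, the blind forecast that the path would run in one stage holds: the path runs in one stage.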